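`CC/[CH:5]=[N+:1](/C)[CH2-:7].c1ccc([C:9]#[CH:2])nc1`

Five atoms make up the ring in which the bonds change: C5, N1 and C7 from one partner, C2 and C9 from the other. Trust nothing until the drawing is read: `CC/[CH:5]=[N+:1](/C)[CH2-:7].c1ccc([C:9]#[CH:2])nc1>>CC[C@H:5]1[N:1](C)[CH2:7][CH:2]=[C:9]1c1ccccn1`. As drawn, from left to right, this step is a 1,3-dipolar cycloaddition of an azomethine ylide to an alkyne.

Read the left side atom by atom. In `[CH2-:7]/[N+:1](C)=[CH:5]\CC`, N1 bears the positive charge, a methyl group and a double bond to C5; C5 carries an ethyl group and one hydrogen, and C7 is a methylene end with the negative charge. In `[CH:2]#[C:9]c1ccccn1`, C9 bears the pyridine ring at the ring carbon next to nitrogen, and C2 is the terminal alkyne carbon with its hydrogen. On the right, in `CC[C@@H:5]1[C:9](c2ccccn2)=[CH:2][CH2:7][N:1]1C`, those five atoms stand in one ring with no charges left. Two bonds form, C5-C9 and C7-C2. As drawn, C5-N1 drops to a single bond. C9-C2, triple on the left, is double on the right. C7 ends up bonded to N1 and C2, C5 to N1, C9 and the ethyl group; C2 keeps its hydrogen, and the pyridine ring stays on C9.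

For heights and lengths the sceptic turns to the calculation, on its own terms. Unless something else is named, barriers are counted from the complex of the two partners and given in electronic energy, in the gas phase, at B3LYP-D3(BJ)/def2-SVP. By bond order is meant the Wiberg bond order in the IAO basis.

Take the pairs that must join, C5 with C9 and C7 with C2: how far apart do they stand? 1% into the stretch of the path in which the bonds change, the electronic energy at B3LYP-D3(BJ)/def2-SVP in the gas phase stands at 1.1 kcal/mol above the complex of the two partners; C5-C9 is 2.84 Å long (bond order 0.06), C7-C2 is 2.68 Å long (0.12).

With C7-C2 and C5-C9 in view, where does the transition state lie? 16% of the stretch of the path in which the bonds change lies before the transition state. How high is that point on the way to C5-C9 and C7-C2? The calculation gives a barrier of 2.1 kcal/mol in electronic energy above the complex of the two partners at B3LYP-D3(BJ)/def2-SVP in the gas phase. Beside it stands a barrier of 3.8 kcal/mol in electronic energy above the complex of the two partners at ωB97M-V/def2-TZVP//B3LYP-D3(BJ)/def2-SVP in the gas phase. And by bond order, over C5-C9 and C7-C2, where does it stand? The two forming bonds have made 15% of their change in bond order at the transition state, on average: by that measure (under 40% early, over 60% late) it is early; where it lies on the way, in per cent of the stretch, is another measure.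

Do C5-C9 and C7-C2 form together, or one after the other? Along the path C5-C9 lags behind C7-C2. By what point of the stretch is each of C7-C2 and C5-C9 midway? C7-C2 has made half of its change by 33% of the stretch of the path in which the bonds change. C5-C9 has made half of its change by 61% of that stretch. The path has a single stage.

What then of C5-C9 and C7-C2, the two bonds to check once more? 98% into the stretch of the path in which the bonds change, the electronic energy at B3LYP-D3(BJ)/def2-SVP in the gas phase stands at 57.4 kcal/mol below the complex of the two partners; C5-C9 is 1.56 Å long (bond order 0.93), C7-C2 is 1.54 Å long (1.00). At 98% of that stretch the path is not yet at its end: the energy there lies 20.9 kcal/mol above the minimum at the product end of the path. The calculation gives a reaction energy that comes to -78.3 kcal/mol in electronic energy between the minima at the two ends of the path at B3LYP-D3(BJ)/def2-SVP in the gas phase.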